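The furan ring of `CO[c:7]1o[cH:8][cH:5][cH:2]1` carries a methoxy group on C7, right beside the ring oxygen, while C8, on the other side of that oxygen, carries only a hydrogen. The aldehyde `Fc1cc(F)cc([CH:6]=[O:9])c1` has a hydrogen and a phenyl ring with two fluorine atoms on its carbonyl carbon C6. The step joins the two molecules: `CO[c:7]1o[cH:8][cH:5][cH:2]1.Fc1cc(F)cc([CH:6]=[O:9])c1>>CO[C@@:7]12O[C@@H:8]([CH:5]=[CH:2]1)[O:9][C@@H:6]2c1cc(F)cc(F)c1`

The step drawn here, read from left to right, is a hetero-Diels-Alder reaction of a diene with a heterodienophile.

What changes in the drawing? Two bonds form: C7-C6 joins the methoxy-bearing ring carbon to the aldehyde carbon, and C8-O9 joins the opposite ring carbon to the aldehyde oxygen. C6-O9 drops to a single bond, C7-C2 and C5-C8 each drop to a single bond, and C2-C5 rises to a double bond. The saddle point is exo, and there the reacting atoms form a ring of six atoms.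

The saddle point and the minima on both sides were optimised at B3LYP-D3(BJ)/def2-SVP, and every other level here is a single point on those geometries. Two questions stay open. How high is the barrier at each level, and how far does each value lie from that of the geometry's own level?

Start with the geometry's own level. The level is B3LYP-D3(BJ)/def2-SVP in the gas phase, the energies are given in electronic energy and a barrier is counted from the separated molecules, unless something else is named. The step has a 22.3 kcal/mol barrier in electronic energy above the separated molecules at B3LYP-D3(BJ)/def2-SVP in the gas phase.

What do the other levels give for this saddle point? A change of basis set alone gives a 21.0 kcal/mol barrier in electronic energy above the separated molecules at B3LYP-D3(BJ)/6-31G(d)//B3LYP-D3(BJ)/def2-SVP in the gas phase. A second functional on that same basis set gives a 20.4 kcal/mol barrier in electronic energy above the separated molecules at M06-2X/6-31G(d)//B3LYP-D3(BJ)/def2-SVP in the gas phase. That functional with another basis set gives a 22.2 kcal/mol barrier in electronic energy above the separated molecules at M06-2X/6-311+G(d,p)//B3LYP-D3(BJ)/def2-SVP in the gas phase. Back on the basis set of the geometry's own level, a third functional gives an 18.4 kcal/mol barrier in electronic energy above the separated molecules at PBE0-D3(BJ)/def2-SVP//B3LYP-D3(BJ)/def2-SVP in the gas phase. A fourth gives a 23.7 kcal/mol barrier in electronic energy above the separated molecules at ωB97X-D/def2-SVP//B3LYP-D3(BJ)/def2-SVP in the gas phase.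

What lies between the two sides of the step? The geometry's own level gives a 5.4 kcal/mol reaction energy in electronic energy between the separate, relaxed molecules of the two sides at B3LYP-D3(BJ)/def2-SVP in the gas phase, and the change of basis set gives a 3.5 kcal/mol reaction energy in electronic energy between the separate, relaxed molecules of the two sides at B3LYP-D3(BJ)/6-31G(d)//B3LYP-D3(BJ)/def2-SVP in the gas phase. The second functional has a -2.4 kcal/mol reaction energy in electronic energy between the separate, relaxed molecules of the two sides at M06-2X/6-31G(d)//B3LYP-D3(BJ)/def2-SVP in the gas phase and a 0.4 kcal/mol reaction energy in electronic energy between the separate, relaxed molecules of the two sides at M06-2X/6-311+G(d,p)//B3LYP-D3(BJ)/def2-SVP in the gas phase. The remaining two single points have a -2.2 kcal/mol reaction energy in electronic energy between the separate, relaxed molecules of the two sides at PBE0-D3(BJ)/def2-SVP//B3LYP-D3(BJ)/def2-SVP in the gas phase and a 0.9 kcal/mol reaction energy in electronic energy between the separate, relaxed molecules of the two sides at ωB97X-D/def2-SVP//B3LYP-D3(BJ)/def2-SVP in the gas phase.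

How far, then, does each barrier lie from that of the geometry's own level? Start with the change of basis set: in electronic energy in the gas phase, the change from B3LYP-D3(BJ)/def2-SVP to B3LYP-D3(BJ)/6-31G(d)//B3LYP-D3(BJ)/def2-SVP lowers the barrier, counted from the separated molecules, by 1.3 kcal/mol. For the second functional on the same basis set, in electronic energy in the gas phase, the change from B3LYP-D3(BJ)/def2-SVP to M06-2X/6-31G(d)//B3LYP-D3(BJ)/def2-SVP lowers the barrier, counted from the separated molecules, by 1.9 kcal/mol. With its other basis set, in electronic energy in the gas phase, the change from B3LYP-D3(BJ)/def2-SVP to M06-2X/6-311+G(d,p)//B3LYP-D3(BJ)/def2-SVP moves the barrier, counted from the separated molecules, by 0.1 kcal/mol: the two values count as about the same. For the third functional, in electronic energy in the gas phase, the change from B3LYP-D3(BJ)/def2-SVP to PBE0-D3(BJ)/def2-SVP//B3LYP-D3(BJ)/def2-SVP lowers the barrier, counted from the separated molecules, by 3.9 kcal/mol. And for the fourth, in electronic energy in the gas phase, the change from B3LYP-D3(BJ)/def2-SVP to ωB97X-D/def2-SVP//B3LYP-D3(BJ)/def2-SVP raises the barrier, counted from the separated molecules, by 1.4 kcal/mol.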